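How do these two molecules end up as one ring, and how high is the barrier on the way there?

Let us take it slowly and start at the reactant end of the path, with the two molecules as they are drawn, labels on the reacting atoms: `CC(=O)/[CH:3]=[N+:7](/C)[O-:4].c1cc([C:9]#[CH:1])ccn1>>CC(=O)[C@@H:3]1[N:7](C)[O:4][CH:1]=[C:9]1c1ccncc1`. As drawn, from left to right, this step is a 1,3-dipolar cycloaddition of a nitrone to an alkyne.

Read the left side atom by atom. In the nitrone, C3 carries one hydrogen and an acetyl group, and it is joined by a double bond to N7. N7 carries a methyl group and O4, with a formal positive charge on N7 and a formal negative charge on O4. In the alkyne, C9 and C1 share a triple bond. C1 carries a hydrogen, and C9 is joined to a pyridine ring.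

Now read the right side. Two bonds form: C3-C9 and O4-C1. The drawn product has a five-membered ring. Its atoms run C3, N7, O4, C1, C9 and back to C3. C3-N7 drops to a single bond, and C9-C1 is drawn as a double bond. C3 keeps its hydrogen and its acetyl group, C9 keeps the pyridine ring, and N7 keeps its methyl group. The two formal charges are gone on this side.

So the drawing tells us which atoms change partners. What it leaves open is how the energy runs between the two sides, and here the calculation comes in. We need two conventions from now on. What follows is electronic energy at B3LYP-D3(BJ)/def2-SVP in the gas phase, with each barrier counted from the complex of the two partners, wherever nothing else is named. Also, charges are IAO charges and bond orders are Wiberg bond orders in the IAO basis.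

Look at the pairs C3 with C9 and O4 with C1, the atoms of the two new bonds: at 2% of the stretch of the path in which the bonds change, the electronic energy at B3LYP-D3(BJ)/def2-SVP in the gas phase is 7.6 kcal/mol above the complex of the two partners, with C3-C9 at 2.78 Å (bond order 0.04), O4-C1 at 2.39 Å (0.08).

You asked about the barrier, so we go on to the saddle point of the path. Where does the transition state lie? The transition state comes at 40% of the stretch of the path in which the bonds change. How high does it stand? The calculation finds a barrier that comes to 16.7 kcal/mol in electronic energy above the complex of the two partners at B3LYP-D3(BJ)/def2-SVP in the gas phase. Beside it stands a barrier that comes to 18.5 kcal/mol in electronic energy above the complex of the two partners at ωB97M-V/def2-TZVP//B3LYP-D3(BJ)/def2-SVP in the gas phase. How far have the bond changes come there? Judged by how far the bond changes have come at the transition state, 32% on average (under 40% early, over 60% late), the transition state is early; the per cent of the stretch says where it lies on the way, which is another measure. Along the path the bonds change in one stage.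

Now return to C3-C9 and O4-C1 on the other side of the transition state: at 98% of the stretch of the path in which the bonds change, the electronic energy at B3LYP-D3(BJ)/def2-SVP in the gas phase is 27.2 kcal/mol below the complex of the two partners, with C3-C9 at 1.57 Å (bond order 0.92), O4-C1 at 1.38 Å (1.05).

From the point at 98% of that stretch the energy has 13.1 kcal/mol yet to fall to the minimum at the product end of the path. The calculation gives a -40.3 kcal/mol reaction energy in electronic energy between the minima at the two ends of the path at B3LYP-D3(BJ)/def2-SVP in the gas phase.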